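Read from its structures, `CC[C:8]#[N+:6][CH2-:7].C[C:3]#[C:1]C1CCC1>>CC[C:8]1=[N:6][CH2:7][C:3](C)=[C:1]1C1CCC1` has two bonds to make, C8-C1 and C7-C3, and none drawn as breaking. C8 carries the ethyl group and is bonded to N6, which bears the formal positive charge. C7 is the methylene end on N6 and bears the formal negative charge. In the alkyne, C1 bears the cyclobutyl group and C3 the methyl group. C1-C3, a triple bond in the alkyne, stands as a double bond in the product, and N6-C8 likewise goes from triple to double. The product holds a five-membered ring with one nitrogen in it. The step drawn here, read from left to right, is a 1,3-dipolar cycloaddition of a nitrile ylide to an alkyne.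

The geometries come from one level: the saddle point and the minima on both sides were optimised at B3LYP-D3(BJ)/def2-SVP, and every other level here is a single point on those geometries. Three questions stay open. What does going to another level do to the height of this saddle point? How high does it stand at each level? And what reaction energy does each level give? Here the level is B3LYP-D3(BJ)/def2-SVP in the gas phase, energies are told in electronic energy and a barrier is measured from the separated molecules, save where something else is named.

Changing the basis set alone is the case to take up first. With B3LYP-D3(BJ)/def2-SVP as the reference, B3LYP-D3(BJ)/6-31G(d)//B3LYP-D3(BJ)/def2-SVP gives a barrier, counted from the separated molecules, that is 1.7 kcal/mol lower, in electronic energy in the gas phase. Next come two levels with another functional, each with another basis set as well. With B3LYP-D3(BJ)/def2-SVP as the reference, PBE0-D3(BJ)/def2-TZVP//B3LYP-D3(BJ)/def2-SVP moves the barrier, counted from the separated molecules, by no more than 0.7 kcal/mol, in electronic energy in the gas phase: the two values count as about the same. For the remaining level, with B3LYP-D3(BJ)/def2-SVP as the reference, ωB97X-D/def2-TZVP//B3LYP-D3(BJ)/def2-SVP gives a barrier, counted from the separated molecules, that is 3.9 kcal/mol higher, in electronic energy in the gas phase.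

Those are differences; the heights themselves come next, with the geometry's own level in front and the other three in the order just taken. On the geometries optimised at B3LYP-D3(BJ)/def2-SVP, the saddle point's and those of the minima on both sides, the barrier in electronic energy above the separated molecules in the gas phase comes to 8.7 kcal/mol at B3LYP-D3(BJ)/def2-SVP, 7.0 kcal/mol at B3LYP-D3(BJ)/6-31G(d), 9.4 kcal/mol at PBE0-D3(BJ)/def2-TZVP and 12.6 kcal/mol at ωB97X-D/def2-TZVP.

Now the energy between the two sides, in the same order of levels. The geometry's own level gives a reaction energy of -89.5 kcal/mol between the separate, relaxed molecules of the two sides, in electronic energy at B3LYP-D3(BJ)/def2-SVP in the gas phase. The single point with the other basis set gives a reaction energy of -92.9 kcal/mol between the separate, relaxed molecules of the two sides, in electronic energy at B3LYP-D3(BJ)/6-31G(d)//B3LYP-D3(BJ)/def2-SVP in the gas phase. From the next level comes a reaction energy of -95.6 kcal/mol between the separate, relaxed molecules of the two sides, in electronic energy at PBE0-D3(BJ)/def2-TZVP//B3LYP-D3(BJ)/def2-SVP in the gas phase. The remaining level gives a reaction energy of -93.0 kcal/mol between the separate, relaxed molecules of the two sides, in electronic energy at ωB97X-D/def2-TZVP//B3LYP-D3(BJ)/def2-SVP in the gas phase.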